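`CS[C:1](=[S:2])[O:9][CH2:5][CH2:4]OC(C)C>>CS[C:1]([SH:2])=[O:9].CC(C)O[CH:4]=[CH2:5]`

`CS[C:1](=[S:2])[O:9][CH2:5][CH2:4]CC#N>>CS[C:1]([SH:2])=[O:9].N#CC[CH:4]=[CH2:5]`

Each of the two reactions drawn here, read from left to right, is a Chugaev elimination.

Both reactions share one reacting frame: a xanthate in which the thiocarbonyl carbon C1 carries a methylthio group, the double-bonded sulfur S2 and the oxygen O9, and O9 is joined to the methylene carbon C5. C5 is bonded to C4, and C4 carries the hydrogen H4. The H4-S2 bond forms, while the H4-C4 bond and the C5-O9 bond break. C4-C5 rises to a double bond, O9-C1 rises to a double bond, and C1-S2 drops to a single bond. The reacting atoms S2, C1, O9, C5, C4 and H4 form a ring of six atoms at the transition state. The one group that changes stands on C4, the ring atom whose bond to H4 breaks. In the isopropoxy member it is an isopropoxy group, joined to C4 through its oxygen; in the cyanomethyl member it is a cyanomethyl group, joined to C4 through its methylene carbon, which bears the cyano group. One product is common to both members: a dithiocarbonate in which C1 carries the methylthio group and the thiol sulfur S2 and is double-bonded to O9. The other product is an alkene with its double bond between C4 and C5: isopropyl vinyl ether from the isopropoxy member, allyl cyanide from the cyanomethyl member.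

A barrier means, for both members, the height above the reactant at its lowest located minimum; each structure is optimised at B3LYP-D3(BJ)/def2-SVP, and the harmonic frequencies are computed on it at the same level; at 1.0 kcal/mol or less a gap counts as too close to call; the numbers compared are barriers at B3LYP-D3(BJ)/def2-SVP in the gas phase; for the free energies every molecule counts as an ideal gas at 1 atm and 298.15 K.

In electronic energy the calculation gives 41.2 kcal/mol for the isopropoxy member and 41.0 kcal/mol for the cyanomethyl member: the two lie 0.2 kcal/mol apart, too close to call.

The isopropoxy member's barrier stands at 37.4 kcal/mol and the cyanomethyl member's at 35.1 kcal/mol in free energy, a gap of 2.3 kcal/mol with the cyanomethyl member as the lower.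

The change from electronic energy to free energy moves the isopropoxy member's barrier by -3.8 kcal/mol and the cyanomethyl member's by -5.9 kcal/mol: the gap (the cyanomethyl member's barrier less the isopropoxy member's) goes from -0.2 kcal/mol to -2.3 kcal/mol and so moves by 2.1 kcal/mol.

With 75 pairs of 92 reactions of this class counted, the sizes of the moves have these medians: 5.2 kcal/mol for a barrier, 0.6 kcal/mol for a gap; for eight of ten gaps the move is 1.2 kcal/mol or less; the order that is called in electronic energy, in 56 pairs, stands in free energy in 46, is turned round in none and is too close to call in 10; the count takes in this pair too.

Turning to a further pair of the class, the gap in electronic energy carries over to free energy as it is, within 1.2 kcal/mol in eight cases of ten; against a gap's 0.6 kcal/mol, a barrier's own median move is 5.2 kcal/mol: twice as much or more; these numbers leave aside how near the harmonic treatment comes to the truth.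

This pair's own move of the gap, 2.1 kcal/mol, lies beyond the 1.2 kcal/mol that covers eight cases of ten; in electronic energy the two are too close to call; in free energy the cyanomethyl member has the lower barrier.

How often such an estimate holds was counted on some computed cases of the class; for further cases it may hold less often.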